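`N#C[C:9]#[N+:7][O-:1].COC(=O)[C:3](Cl)=[CH2:4]`

Bonds to make: two bonds form, C9-C3 and O1-C4, and they tie the two molecules together at both ends. No bond breaks. C9-N7 drops to a double bond, and C3-C4 drops to a single bond. Whole reaction, for reference: `N#C[C:9]#[N+:7][O-:1].COC(=O)[C:3](Cl)=[CH2:4]>>COC(=O)[C@@:3]1(Cl)[C:9](C#N)=[N:7][O:1][CH2:4]1`.

Partner one, `N#C[C:9]#[N+:7][O-:1]`: an unbranched chain of cyano group, C9, N7, O1. C9 has the cyano group as its one substituent. N7 carries a formal plus charge and O1 a formal minus charge. Note for later: the two atoms that take up new bonds are the chain ends C9 and O1, and the cyano group sits directly on one of them.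

Partner two, `COC(=O)[C:3](Cl)=[CH2:4]`: the methyl ester of alpha-chloroacrylic acid. The alkene carbons are C3 and C4. C3 holds two groups, chlorine and the methyl ester group, and no hydrogen. C4 is a plain methylene end with two hydrogens.

Product, `COC(=O)[C@@:3]1(Cl)[C:9](C#N)=[N:7][O:1][CH2:4]1`: a five-membered ring with one oxygen, one nitrogen and three carbons, an isoxazoline. Going round from the oxygen, the ring reads O1, N7, C9, C3, C4. The formal charges on N7 and O1 are gone. Where everything ends up: the cyano group stays on C9, the ring carbon next to N7. Chlorine and the methyl ester group both stay on C3, which is now a ring carbon with four non-hydrogen neighbours and a stereocentre, drawn here as one configuration. C4 is the ring methylene between C3 and O1. So the ester and cyano groups finish on neighbouring ring carbons, and the ring oxygen has the methylene as its carbon neighbour.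

48 reactions that we have computed ourselves make up a card of this reaction's class: each, as drawn, a 1,3-dipolar cycloaddition of a nitrile oxide to an alkene, each with a path that joins its two ends; all of them are computed here along the path that bonds the substituted carbon of the alkene to the carbon end of the dipole, pair a nitrile oxide with a 1,1-disubstituted alkene, and vary in the group on the nitrile oxide's carbon and in the group on the acrylate carbon that bears the ester. Energies are electronic energies at ωB97M-V/def2-TZVP//B3LYP-D3(BJ)/def2-SVP in the gas phase; a barrier counts from the separated molecules. From 9.2 kcal/mol to 14.7 kcal/mol run the middle eight tenths of the card's barriers; the median of all is 11.9 kcal/mol. Tried on its own members, each left out in turn, the median of the others misses the calculated barrier by 1.8 kcal/mol on the mean; 58% of these estimates lie within two kcal/mol. The card's estimate for this reaction, made without it, comes to 11.8 kcal/mol. Computed for this reaction itself, the barrier is 14.3 kcal/mol. This barrier lies inside the span in which eight of ten of the card's barriers lie. At 2.5 kcal/mol too low, the estimate's miss is larger than the card's mean error of 1.8 kcal/mol. At the saddle point, C9-C3: between 2.20 Å and 2.29 Å in eight of ten of the card's reactions, 2.24 Å by the card's estimate, 2.23 Å in the calculation; O1-C4: between 2.11 Å and 2.25 Å in eight of ten of the card's reactions, 2.20 Å by the card's estimate, 2.18 Å in the calculation. As judged by how far its bonds have changed, the saddle point is early.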